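Every bond of both molecules stays in place across this step, and each drawing at the finish repeats its drawing at the outset. Both geometries and energies were computed with a neural network potential, OrbMol v2. The first case is compound P, `Fc1ccc(-c2cc[n:3][c:1]3c2cc[n+:10]([O-:5])[c:8]3-[c:9]2[c:6]([Cl:2])ccc[cH:7]2)c(F)c1`, a fused pair of six-membered rings, each holding a ring nitrogen, with a chlorophenyl ring on one of them and a difluorophenyl ring on the other. The second case is compound Q, `COCC(COC)N[C@H]1NC(C)=[N:11][c:18]2n1n[c:12](C)[c:14]2-[c:17]1[c:13](Cl)cc(Cl)c[cH:16]1`, in which a five-membered ring with adjacent nitrogens shares an edge with a six-membered ring, and that six-membered ring carries a methyl group and an amino side chain with two methoxy arms. The step, each time, is the passage of two joined aromatic rings through one plane. Alike in the drawings is the benzene side of each axis, where the flanking atoms are of the same kind in both molecules. The other side differs, with C8 a member of a six-membered ring and C14 a member of a five-membered ring. Next to the axis of compound P, N10 bears an N-oxide oxygen, C1 belongs to a fused ring, C6 bears a chlorine and C7 bears a hydrogen. Next to the axis of compound Q, C18 belongs to a fused ring, C12 bears a methyl group, C13 bears a chlorine and C16 bears a hydrogen. The difluorophenyl ring of the first molecule, the methoxy arms of the second and its further chlorine all lie remote from the axis.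

A reading of either drawing begins by pairing the flanks, as passage through one plane sets an atom from each side against an atom from the other. In the first molecule the atoms to watch are the oxygen O5 on N10 and the ring nitrogen N3 bonded to C1. At the top N10 of compound P faces C7 and C1 faces C6. Values are gas-phase electronic energy, counted from the starting form. The path crosses a saddle point 30.8 kcal/mol above the start for compound P. Each barrier comes from one starting conformer only. The end minus the start of compound P comes to 0.2 kcal/mol, and the two count as level. At the top the twist about C8-C9 of compound P comes to 13°; it is about 70° at the outset and about 75° at the finish, and at the top the torsion N10-C8-C9-C6 of compound P comes to 172°. On the edge where N10 of compound P faces C7, the closest contact at the top is O5···H7 at 1.90 Å. On the edge where C1 of compound P faces C6, the closest contact at the top is N3···Cl2 at 2.74 Å. At the top the angle C8-C9-C7 of compound P comes to 115°; it is 120° at the outset and 120° at the finish, and C8-C9 of compound P goes from 1.48 Å at the outset to 1.51 Å at the top and to 1.48 Å at the finish. The potential aims to copy ωB97M-V/def2-TZVPD.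

In the second molecule the atom to watch is the ring nitrogen N11, bonded to C18. Going through the plane brings C18 of compound Q past C16 and C12 past C13. At the outset the twist about C14-C17 of compound Q is about 60°, at the top 1°, at the finish about 55°. Where C18 of compound Q passes C16, the nearest approach is N11···H16 at 2.00 Å. The computation shows a barrier of 11.8 kcal/mol for compound Q. Each molecule has one computed saddle point here, and others may exist. The end minus the start of compound Q is 0.0 kcal/mol, too little to call one the lower. The barrier of compound P is 19.0 kcal/mol higher than that of compound Q. The drawings keep the benzene sides alike and part at the ring holding C8 or C14, along with the groups on it. These are different molecules, so a gap in barrier need not come from the axis alone.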